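Take the step as drawn, `[CH:3]#[CH:4].Brc1ccc(O[BH:1]Oc2ccc(Br)cc2)cc1>>Brc1ccc(O[B:1](Oc2ccc(Br)cc2)[CH:3]=[CH2:4])cc1`, and start with what sits on and next to the reacting atoms. What do you see on the left? One molecule is the alkyne `[CH:3]#[CH:4]`: C3 and C4 share a triple bond, each carries one hydrogen of its own, and nothing apart from the labels tells these two carbons from each other. The other molecule is the borane `Brc1ccc(O[BH:1]Oc2ccc(Br)cc2)cc1`. Its B1 bears H1 directly, and next to B1 stand two oxygen atoms, each leading into a benzene ring with a bromine para to that oxygen. What stands on the right? You have the single molecule `[CH2:4]=[CH:3][B:1](Oc1ccc(Br)cc1)Oc1ccc(Br)cc1`, a boron compound with a vinyl group on B1. As drawn, from left to right, this step is a hydroboration of an alkyne by a free monomeric borane, boron and hydrogen adding to one side over four centres.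

Now follow the labels. Which bonds are new? C3-B1 forms, and that ties the boron to one end of the alkyne. C4-H1 forms as well, at the other end. Which bond is gone? B1-H1 breaks: H1 is bonded to boron on the left and to C4 on the right. What becomes of the link between the carbons? C3-C4 is a triple bond on the left and a double bond on the right. And what do those carbons carry on the right? C3 bears B1 and its own hydrogen, and C4 is a methylene end holding the former H1 and its own hydrogen.

The class is one in which two molecules become one; a reaction energy here is the product side's energy less the reactant side's, taken between the separate, relaxed molecules of the two sides; energies, geometries and harmonic frequencies alike come from B3LYP-D3(BJ)/def2-SVP, gas phase; free energies are for ideal gases at 298.15 K, each species at 1 atm. For this step the calculation gives a reaction energy of -55.8 kcal/mol in electronic energy and of -41.3 kcal/mol in free energy: its correction is +14.5 kcal/mol. The entropy term alone comes to +11.2 kcal/mol: the product is one molecule where two moved and turned freely, and that motion is now vibration; zero-point energy and thermal enthalpy make up the other +3.3 kcal/mol of the correction. Over all 22,021 computed steps in which two molecules become one, whatever their class, none larger than 28 non-hydrogen atoms, the median of the corrections is +18.1 kcal/mol and four in five fall between +16.1 kcal/mol and +19.7 kcal/mol; so a step of no known class is estimated by its electronic reaction energy plus 18.1 kcal/mol, with 2.0 kcal/mol as the margin. That count is mostly of cycloadditions, though, and a whole class of any kind can lie outside its margin, often at about 15 kcal/mol. Counting this class alone, 104 steps give a median correction of +15.4 kcal/mol, four in five between +13.8 kcal/mol and +16.6 kcal/mol; this step's own correction lies inside that range. To estimate the reaction energy in free energy of a further step of this class, add 15.4 kcal/mol to its electronic reaction energy and allow 1.6 kcal/mol, as far as that range reaches from the median; it is the correction's spread that the margin measures: how accurate the reaction energy is at this level is another matter. The coarser rule, worked on this step, gives -37.7 kcal/mol where the calculation has -41.3 kcal/mol: 3.6 kcal/mol apart, outside the coarser rule's margin of 2.0 kcal/mol. With the class's median instead, -55.8 kcal/mol plus 15.4 kcal/mol makes -40.4 kcal/mol, 0.9 kcal/mol away from the computed -41.3 kcal/mol, inside the class's margin of 1.6 kcal/mol; here the class's rule comes nearer.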